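Let us draw the two partners on the board and look at what sits where. The nitrogen partner is `CC/[CH:7]=[N+:4](\C)[CH2-:5]`, and the alkyne is `CC(C)[C:1]#[CH:6]`. In the nitrogen partner, C7 is double-bonded to N4 and carries an ethyl group, N4 carries a methyl group and a formal positive charge, and C5 is a bare methylene end with a formal negative charge. In the alkyne, C1 carries an isopropyl group and C6 carries a hydrogen. Each partner thus has one substituted end and one unsubstituted end, and the ends can pair in two ways.

We write one way out in full: `CC/[CH:7]=[N+:4](\C)[CH2-:5].CC(C)[C:1]#[CH:6]>>CC[C@@H:7]1[N:4](C)[CH2:5][CH:6]=[C:1]1C(C)C`. Here C7 bonds to C1 and C5 bonds to C6, and we call this the substituted carbon at substituted carbon path. It ends at `CC[C@H]1C(C(C)C)=CCN1C`, where the ethyl-bearing and isopropyl-bearing ring carbons are neighbours. The other way is `CC/[CH:7]=[N+:4](\C)[CH2-:5].CC(C)[C:1]#[CH:6]>>CC[C@@H:7]1[N:4](C)[CH2:5][C:1](C(C)C)=[CH:6]1`. Here C7 bonds to C6 and C5 bonds to C1, and we call this the substituted carbon at unsubstituted carbon path. It ends at `CC[C@H:7]1[CH:6]=[C:1](C(C)C)[CH2:5][N:4]1C`, where C6 stands between the two substituted ring carbons. In both products a five-membered ring closes, C7-N4 drops to a single bond, and the triple bond of the alkyne becomes the double bond of the ring.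

Here is how a forecaster reasoned from the structures alone. The forecaster judged that the electronic bias between the two orientations would be weak. The forecaster reasoned that the ethyl and isopropyl groups would press against each other on the substituted carbon at substituted carbon path. It argued that the two groups would sit diagonally across the ring on the other path. The forecaster expected that the substituted carbon at unsubstituted carbon path would have the lower barrier.

Unless the sentence names something else, read every energy as electronic energy at ωB97M-V/def2-TZVP on geometries from B3LYP-D3(BJ)/def2-SVP in the gas phase and every barrier as measured from the separated molecules. The blind forecast that the substituted carbon at unsubstituted carbon path would have the lower barrier does not hold: the barrier in electronic energy above the separated molecules at ωB97M-V/def2-TZVP//B3LYP-D3(BJ)/def2-SVP in the gas phase on the substituted carbon at unsubstituted carbon path, -1.6 kcal/mol, and that on the substituted carbon at substituted carbon path, -1.5 kcal/mol, are about the same. Put as a gap, the barrier in electronic energy above the separated molecules at ωB97M-V/def2-TZVP//B3LYP-D3(BJ)/def2-SVP in the gas phase of the substituted carbon at substituted carbon path and that of the substituted carbon at unsubstituted carbon path lie 0.1 kcal/mol apart, which counts as about the same. The substituted carbon at unsubstituted carbon path and the substituted carbon at substituted carbon path lie too close to name a winner.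

Now we walk to the two saddle points, where the reacting atoms form a ring of five atoms on each path. We want to know how far the new bonds have come. By bond order is meant the Wiberg bond order in the IAO basis, by charge the IAO charge, at B3LYP-D3(BJ)/def2-SVP. The transition state is early in both paths. We take the substituted carbon at substituted carbon path and its two new bonds. C7-C1 has made 15% of its change in bond order at the transition state of the substituted carbon at substituted carbon path, and C5-C6 has made 17% of its change in bond order. At the transition state of the substituted carbon at substituted carbon path, C5-C6 and C7-C1 are about equally far along. We turn to the other path and its own pair of new bonds. C7-C6 has made 15% of its change in bond order at the transition state of the substituted carbon at unsubstituted carbon path, and C5-C1 has made 15% of its change in bond order. C7-C6 and C5-C1 are about equally far along at the transition state of the substituted carbon at unsubstituted carbon path.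

Next come the charges on the reacting carbons, beginning with the atom that bears the ethyl group. The charge on C7 at the transition state of the substituted carbon at unsubstituted carbon path, -0.14 e, and that at the transition state of the substituted carbon at substituted carbon path, -0.16 e, are about the same. At the methylene end we find -0.34 e on C5 at the transition state of the substituted carbon at unsubstituted carbon path, and beside it -0.32 e on C5 at the transition state of the substituted carbon at substituted carbon path. The isopropyl-bearing alkyne carbon shows -0.06 e on C1 at the transition state of the substituted carbon at unsubstituted carbon path, and also -0.08 e on C1 at the transition state of the substituted carbon at substituted carbon path. The terminal alkyne carbon shows -0.28 e on C6 at the transition state of the substituted carbon at unsubstituted carbon path, and also -0.27 e on C6 at the transition state of the substituted carbon at substituted carbon path.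

We have a second reading of the two barriers: the barrier in electronic energy above the separated molecules at B3LYP-D3(BJ)/def2-SVP in the gas phase on the substituted carbon at unsubstituted carbon path, -3.7 kcal/mol, and that on the substituted carbon at substituted carbon path, -3.4 kcal/mol, are about the same. That leaves the two ring products on the board: the reaction energy in electronic energy between the separate, relaxed molecules of the two sides at ωB97M-V/def2-TZVP//B3LYP-D3(BJ)/def2-SVP in the gas phase on the substituted carbon at unsubstituted carbon path, -92.2 kcal/mol, and that on the substituted carbon at substituted carbon path, -92.6 kcal/mol, are about the same.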